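`Fc1ccc([C:6](=[O:2])[N-:5][N+:4]#[C:8]c2ccccc2)cc1`

The bonds at stake are C8-O2, N5-C6, C8-N4 and C6-O2, and the reaction as drawn carries them by their atom labels: `Fc1ccc([C:6](=[O:2])[N-:5][N+:4]#[C:8]c2ccccc2)cc1>>Fc1ccc(-[c:6]2[o:2][c:8](-c3ccccc3)[n:4][n:5]2)cc1`.

As drawn, from left to right, this step is a ring closure of an N-acyl nitrile imine to a 1,3,4-oxadiazole.

The reactant, `[O:2]=[C:6]([N-:5][N+:4]#[C:8]c1ccccc1)c1ccc(F)cc1`, is one open chain between two aryl groups. A para-fluorophenyl group sits on C6 and a phenyl group sits on C8. From C6 the chain runs through N5 and N4 to C8, and O2 hangs off C6 as the oxygen of a carbonyl group. As drawn, N5 carries a formal minus charge and bears no hydrogen, while N4 carries a formal plus charge. The two formal charges cancel, and the molecule is neutral overall. C8 has two neighbours, N4 and the phenyl carbon, and O2 has one neighbour, C6. These two atoms are the ends of the stretch O2, C6, N5, N4, C8.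

One molecule reacts alone: no partner comes in and nothing leaves, so both sides of the arrow hold the same atoms.

C8-O2 forms, and this closes the chain on itself. C6-O2 drops to a single bond. N5-C6 rises to a double bond. C8-N4, a triple bond as drawn, becomes a double bond. No bond breaks outright: every atom keeps the neighbours it had, and O2 and C8 each take on one.

In the product, `Fc1ccc(-[c:6]2[n:5][n:4][c:8](-c3ccccc3)[o:2]2)cc1`, both formal charges are gone, and what is new is a five-membered ring of one oxygen, two nitrogens and two carbons. O2 now bears both ring carbons, with the para-fluorophenyl group on C6 and the phenyl group on C8.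

In this class one molecule passes through the saddle point; level, geometries and harmonic frequencies: B3LYP-D3(BJ)/def2-SVP; an ideal gas, 298.15 K, 1 atm; barriers count from the reactant at its lowest located minimum.

The Gibbs free energy of activation is the electronic barrier plus the changes in zero-point energy and thermal enthalpy, plus the entropy term, which is minus the temperature times the change in entropy.

This reaction's barrier: 6.6 kcal/mol in electronic energy, 7.3 kcal/mol in free energy; the correction is +0.7 kcal/mol.

One molecule keeps its translation and nearly all its rotation: the entropy term alone comes to +1.8 kcal/mol.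

97 reactions of the class are counted: their median correction is +0.8 kcal/mol, and four of five run from +0.4 kcal/mol to +1.4 kcal/mol; here it lies inside that range.

What to try on a further reaction of the class: add 0.8 kcal/mol, allow a margin of 0.6 kcal/mol; at least four cases in five stayed inside that.

Here: 6.6 kcal/mol plus 0.8 kcal/mol makes 7.4 kcal/mol, against 7.3 kcal/mol computed: 0.1 kcal/mol apart, inside the margin.

How often such an estimate holds was counted on some computed cases of the class; for further cases it may hold less often.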